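The ring of atoms in which the bonds change is the place to begin, and it can be traced in the step as drawn: `CCC[C@@H:2]([CH:7]=[CH2:9])[O:5][C:1](C(Cl)(Cl)Cl)=[NH:6]>>CCC/[CH:2]=[CH:7]/[CH2:9][NH:6][C:1](C(Cl)(Cl)Cl)=[O:5]`. The step drawn here, read from left to right, is a [3,3]-sigmatropic rearrangement of an allylic imidate to an amide (the Overman type). Walking along the labels of the reactant, N6 is doubly bonded to C1, C1 is singly bonded to O5, O5 to C2 and C2 to C7, and C7 is doubly bonded to C9. In the product, N6-C9 forms and O5-C2 breaks. C1-O5 rises to a double bond, and so does C2-C7, while N6-C1 drops to a single bond and C7-C9 drops to a single bond. The trichloromethyl group stays on C1 and the propyl chain stays on C2. At the saddle point the reacting atoms form a ring of six atoms, in a chair shape.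

The saddle point and the minima on both sides were optimised at B3LYP-D3(BJ)/def2-SVP, and every other level in this discussion is a single point on those geometries. What barrier belongs to this saddle point at each level, what reaction energy belongs to the step, and how far do these numbers differ from level to level? Unless something else is named, an energy here is an electronic energy at B3LYP-D3(BJ)/def2-SVP in the gas phase and a barrier is counted from the reactant at its lowest located minimum.

The calculation finds a 27.9 kcal/mol barrier in electronic energy above the reactant at its lowest located minimum at B3LYP-D3(BJ)/def2-SVP in the gas phase. The first single point gives a 29.1 kcal/mol barrier in electronic energy above the reactant at its lowest located minimum at B3LYP/6-31G(d)//B3LYP-D3(BJ)/def2-SVP in the gas phase. Next in the series stands a 26.7 kcal/mol barrier in electronic energy above the reactant at its lowest located minimum at B3LYP-D3(BJ)/def2-TZVP//B3LYP-D3(BJ)/def2-SVP in the gas phase. The series ends with a 33.8 kcal/mol barrier in electronic energy above the reactant at its lowest located minimum at ωB97M-V/def2-TZVP//B3LYP-D3(BJ)/def2-SVP in the gas phase.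

Now the two ends of the path. On the optimised minima, the step carries a reaction energy of -20.2 kcal/mol in electronic energy between the reactant and the product, each at its lowest located minimum at B3LYP-D3(BJ)/def2-SVP in the gas phase. The first single point yields a reaction energy of -19.2 kcal/mol in electronic energy between the reactant and the product, each at its lowest located minimum at B3LYP/6-31G(d)//B3LYP-D3(BJ)/def2-SVP in the gas phase. The second yields a reaction energy of -18.5 kcal/mol in electronic energy between the reactant and the product, each at its lowest located minimum at B3LYP-D3(BJ)/def2-TZVP//B3LYP-D3(BJ)/def2-SVP in the gas phase. The third yields a reaction energy of -16.7 kcal/mol in electronic energy between the reactant and the product, each at its lowest located minimum at ωB97M-V/def2-TZVP//B3LYP-D3(BJ)/def2-SVP in the gas phase.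

What does each single point amount to for the barrier, set against the geometry's own level? Taking the single points in the same order, in electronic energy in the gas phase, the change from B3LYP-D3(BJ)/def2-SVP to B3LYP/6-31G(d)//B3LYP-D3(BJ)/def2-SVP raises the barrier, counted from the reactant at its lowest located minimum, by 1.2 kcal/mol. Turning to the next one, in electronic energy in the gas phase, the change from B3LYP-D3(BJ)/def2-SVP to B3LYP-D3(BJ)/def2-TZVP//B3LYP-D3(BJ)/def2-SVP lowers the barrier, counted from the reactant at its lowest located minimum, by 1.2 kcal/mol. And for the remaining one, in electronic energy in the gas phase, the change from B3LYP-D3(BJ)/def2-SVP to ωB97M-V/def2-TZVP//B3LYP-D3(BJ)/def2-SVP raises the barrier, counted from the reactant at its lowest located minimum, by 5.9 kcal/mol.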